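Can you walk me through what happens when these two molecules react?

Gladly. We begin with the structures as drawn: `C[N:2]=[CH2:5].[H]/[N:1]=[CH:7]\[CH3:9]>>C[N:2]([NH:1][CH:7]=[CH2:9])[CH3:5]`. In `[CH2:5]=[N:2]C`, N2 carries a methyl group and is joined by a double bond to C5, a methylene end. In `[H]/[N:1]=[CH:7]\[CH3:9]`, N1 carries a hydrogen of its own and is joined by a double bond to C7. C7 carries one hydrogen and the methyl carbon C9, and H9 is one of the three hydrogens on C9. In the product `[CH2:9]=[CH:7][NH:1][N:2](C)[CH3:5]`, N2 still holds its methyl group, and it now also holds N1 and C5, which has become a second methyl group. N1 keeps its hydrogen, and C7 and C9 make up a vinyl group on N1.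

Now compare the two sides atom by atom. Two bonds form: C5-H9 and N2-N1. One bond breaks: C9-H9. H9 thus moves from C9 to C5. C7-C9 rises to a double bond, while N1-C7 and C5-N2 each drop to a single bond. At the transition state the reacting atoms form a ring of six atoms: N2, C5, H9, C9, C7 and N1.

Now for the path, and a word on conventions. What follows is electronic energy at B3LYP-D3(BJ)/def2-SVP in the gas phase wherever nothing else is named, with each barrier counted from the complex of the two partners. Also, bond orders are Wiberg bond orders in the IAO basis. Keep your eye on three bonds, C5-H9, N2-N1 and C9-H9, at a point on the climb. 24% into the stretch of the path in which the bonds change, the electronic energy at B3LYP-D3(BJ)/def2-SVP in the gas phase stands at 36.4 kcal/mol above the complex of the two partners; C5-H9 is 1.67 Å long (bond order 0.15), N2-N1 is 2.11 Å long (0.17), C9-H9 is 1.17 Å long (0.76).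

Where does the transition state lie? The transition state lies at 42% of the stretch of the path in which the bonds change, and judged by how far the bond changes have come, the transition state is central.

How high does it stand? The calculation finds a barrier of 50.4 kcal/mol in electronic energy above the complex of the two partners at B3LYP-D3(BJ)/def2-SVP in the gas phase. Beside it stands a barrier of 57.7 kcal/mol in electronic energy above the complex of the two partners at ωB97M-V/def2-TZVP//B3LYP-D3(BJ)/def2-SVP in the gas phase. The path has a single stage.

Past the transition state, look again at C5, H9 and C9, and at N1 and N2. 76% into the stretch of the path in which the bonds change, the electronic energy at B3LYP-D3(BJ)/def2-SVP in the gas phase stands at 39.5 kcal/mol above the complex of the two partners; C5-H9 is 1.11 Å long (bond order 0.87), N2-N1 is 1.77 Å long (0.78), C9-H9 is 1.94 Å long (0.07). The point at 76% of that stretch is not the path's end: its energy stands 30.3 kcal/mol above the minimum at the product end of the path. Overall the calculation finds a reaction energy in electronic energy between the minima at the two ends of the path at B3LYP-D3(BJ)/def2-SVP in the gas phase that comes to 9.2 kcal/mol.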